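`CC[S:7]([CH2:6][CH3:9])=[N:5]C(=O)C(OC)OC`

The sulfur atom S7 carries two ethyl groups and a double bond to N5, and N5 bears an acyl group whose carbonyl carbon is joined to a carbon with two methoxy groups. The reaction as drawn is `CC[S:7]([CH2:6][CH3:9])=[N:5]C(=O)C(OC)OC>>[CH2:9]=[CH2:6].CC[S:7][NH:5]C(=O)C(OC)OC`. As drawn, from left to right, this step is a syn elimination of a sulfilimine over five centres, the nitrogen taking the beta hydrogen, giving an alkene and a sulfenamide. In the reactant `CC[S:7]([CH2:6][CH3:9])=[N:5]C(=O)C(OC)OC`, one of the two ethyl groups supplies the reacting carbons: its methylene carbon C6 is bonded to S7, and its methyl carbon C9 carries H9 beside two further hydrogens. N5 has no hydrogen of its own and stands two bonds from C6, through S7. The other ethyl group stands on S7 too, and the carbonyl carbon is bonded directly to N5. Along the step, H9-C9 breaks, H9-N5 forms and C6-S7 breaks. What is new in the products is the double bond of ethene `[CH2:9]=[CH2:6]`, where C9-C6 rises to a double bond, and the nitrogen-hydrogen bond of the sulfenamide `CC[S:7][NH:5]C(=O)C(OC)OC`, in which the link between S7 and N5 is drawn single and S7 bears one ethyl group.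

In the steps of this class one molecule passes through the saddle point; either barrier is a height above the reactant at its lowest located minimum; energies, harmonic frequencies and geometries are from B3LYP-D3(BJ)/def2-SVP, the gas ideal, 1 atm, 298.15 K. A Gibbs free energy of activation adds to the electronic barrier the changes in zero-point energy, thermal enthalpy and, times minus the temperature, entropy. A barrier of 20.0 kcal/mol in free energy stands beside this step's electronic barrier of 22.7 kcal/mol: the correction is -2.7 kcal/mol. With 95 of the class's steps counted the median correction is -3.6 kcal/mol; four in five range from -4.2 kcal/mol to -3.1 kcal/mol; the step told here lies over that range. An estimate for a further step of the class: its electronic barrier with 3.6 kcal/mol taken off, give or take 0.6 kcal/mol; at least four counted steps in five bear that out. Tried on this step: 22.7 kcal/mol with 3.6 kcal/mol taken off comes to 19.1 kcal/mol; the calculation gives 20.0 kcal/mol: 0.9 kcal/mol off, outside the margin. On the same geometries the more reliable ωB97M-V/def2-TZVP gives this step an electronic barrier of 34.4 kcal/mol.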